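The question is which bonds change, and between which named atoms, in this reaction: `C[Se@:2](=[O:6])[C@:5](C)(c1ccccc1)[CH3:3]>>C[Se:2][OH:6].C[C:5](c1ccccc1)=[CH2:3]`.

As drawn, from left to right, this step is a selenoxide syn elimination.

The reactant is `C[Se@](=O)C(C)(C)c1ccccc1`, drawn with a defined configuration at Se2. Se2 has three neighbours as drawn: the carbon of a methyl group, the oxygen O6, joined to it by a double bond, and the carbon C5. C5 has four neighbours and bears no hydrogen: Se2, a phenyl group, a methyl group and C3. C3 is the carbon of a further methyl group, and H3 is one of its three hydrogens. Selenium and H3 therefore stand on neighbouring carbons, and O6 stands on the selenium. Read along the bonds, the reacting atoms run O6, Se2, C5, C3, H3. Every species is drawn neutral, with no formal charge on any atom.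

One molecule enters and two leave. Two bonds break: H3-C3 and C5-Se2. One bond forms: H3-O6. C3-C5 rises to a double bond, and Se2-O6 drops to a single bond. The phenyl group, the methyl group on C5 and the methyl group on Se2 appear on neither list of bonds that change.

New in `C[Se:2][OH:6]` is the former H3 on O6, and Se2 now has two neighbours, the methyl carbon and O6. New in `[CH2:3]=[C:5](C)c1ccccc1` is the double bond between C3 and C5: C3 is now a methylene end with two hydrogens, and C5 bears the phenyl group, the methyl group and C3.

Both barriers count from the reactant at its lowest located minimum, at B3LYP-D3(BJ)/def2-SVP in the gas phase, with geometries and harmonic frequencies of that level; in this class one molecule passes through the saddle point.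

The energy that vibrations keep at absolute zero, the zero-point energy, differs between starting point and saddle point: that difference is added.

In electronic energy 15.1 kcal/mol, with zero-point energy 12.0 kcal/mol: this reaction's correction comes to -3.1 kcal/mol.

69 reactions of the class are counted: their median correction is -3.6 kcal/mol, and four of five run from -3.9 kcal/mol to -3.3 kcal/mol.

A margin of 0.3 kcal/mol around the electronic barrier less 3.6 kcal/mol took in at least four in five of these reactions: keep it for a further reaction.

Here: 11.5 kcal/mol with the median correction, 12.0 kcal/mol by the calculation: 0.5 kcal/mol apart, outside the margin. B3LYP-D3(BJ)/def2-SVP puts this step's electronic barrier too low: on the same geometries ωB97M-V/def2-TZVP gives 25.0 kcal/mol.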